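We begin at the whiteboard with the ring of six atoms in which the bonds change at the saddle point, and we draw the whole reaction so that we can pick those atoms out: `CO/[CH:2]=[CH:3]/[CH:1]=[O:7].C/[CH:6]=[CH:5]\C>>CO[C@@H:2]1[CH:3]=[CH:1][O:7][C@@H:5](C)[C@H:6]1C`.

Let us read it from left to right. The first molecule, `CO/[CH:2]=[CH:3]/[CH:1]=[O:7]`, brings the chain O7, C1, C3, C2, and C2 carries the methoxy group. The second molecule, `C/[CH:6]=[CH:5]\C`, brings C5 and C6, each with a methyl group. As drawn, from left to right, this step is a hetero-Diels-Alder reaction of a heterodiene with an alkene.

Two bonds form, C2-C6 and O7-C5. In the drawn product, C3-C1 rises to a double bond. C2-C3 drops to a single bond, C1-O7 drops to a single bond, and C6-C5 drops to a single bond. The product is a six-membered ring containing O7, with stereocentres at C2, C5 and C6. The calculation locates an exo saddle point for this step.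

The saddle point and the minima on both sides are optimised at B3LYP-D3(BJ)/def2-SVP, and every other level we use today is a single point on those geometries. So we have three questions for the board. How high is the barrier at the geometry's own level? What do the other levels give on the same structures? And how far does each of them stand from the geometry's own level?

For the energies, the level is B3LYP-D3(BJ)/def2-SVP in the gas phase, the energies are given in electronic energy and a barrier is counted from the separated molecules, unless something else is named. Our starting value is a barrier of 21.7 kcal/mol in electronic energy above the separated molecules at B3LYP-D3(BJ)/def2-SVP in the gas phase.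

Now we keep the structures and change the level. The first single point brings a barrier of 30.4 kcal/mol in electronic energy above the separated molecules at B3LYP/6-31G(d)//B3LYP-D3(BJ)/def2-SVP in the gas phase. We write beneath it the second single point, which comes to a barrier of 21.7 kcal/mol in electronic energy above the separated molecules at B3LYP-D3(BJ)/6-31G(d)//B3LYP-D3(BJ)/def2-SVP in the gas phase. The third line on the board reads as a barrier of 25.8 kcal/mol in electronic energy above the separated molecules at M06-2X/6-311+G(d,p)//B3LYP-D3(BJ)/def2-SVP in the gas phase.

What about the far end of the path, the product against the two starting molecules? For the geometry's own level, the step has a reaction energy that comes to -24.5 kcal/mol in electronic energy between the separate, relaxed molecules of the two sides at B3LYP-D3(BJ)/def2-SVP in the gas phase. The first single point brings a reaction energy that comes to -16.3 kcal/mol in electronic energy between the separate, relaxed molecules of the two sides at B3LYP/6-31G(d)//B3LYP-D3(BJ)/def2-SVP in the gas phase. The second one has a reaction energy that comes to -24.2 kcal/mol in electronic energy between the separate, relaxed molecules of the two sides at B3LYP-D3(BJ)/6-31G(d)//B3LYP-D3(BJ)/def2-SVP in the gas phase. The third one has a reaction energy that comes to -27.9 kcal/mol in electronic energy between the separate, relaxed molecules of the two sides at M06-2X/6-311+G(d,p)//B3LYP-D3(BJ)/def2-SVP in the gas phase.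

We return to the saddle point and take the three barriers in the same order, each beside our starting value. To begin, with B3LYP-D3(BJ)/def2-SVP as the reference, B3LYP/6-31G(d)//B3LYP-D3(BJ)/def2-SVP gives a barrier, counted from the separated molecules, that is 8.7 kcal/mol higher, in electronic energy in the gas phase. Next, from B3LYP-D3(BJ)/def2-SVP to B3LYP-D3(BJ)/6-31G(d)//B3LYP-D3(BJ)/def2-SVP the barrier, counted from the separated molecules, moves by 0.0 kcal/mol: the two values count as about the same; both barriers are in electronic energy in the gas phase. Finally, with B3LYP-D3(BJ)/def2-SVP as the reference, M06-2X/6-311+G(d,p)//B3LYP-D3(BJ)/def2-SVP gives a barrier, counted from the separated molecules, that is 4.1 kcal/mol higher, in electronic energy in the gas phase.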